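`C=[CH:6]O.C=[C:5](C)[O:4]C`

A hydroxyl group on C6 and a methyl group on C5 stand at the two reacting carbons of `C=[CH:6]O.C=[C:5](C)[O:4]C>>C[OH:4].C=[C:6](O)[C:5](=C)C`. What changes in this step is this: a carbon-carbon bond forms, a hydrogen-oxygen bond forms, a carbon-hydrogen bond breaks and a carbon-oxygen bond breaks; the class of this step holds steps that start from two molecules, taken from a public data set and computed anew, that share one pattern of such changes with it. In the steps of one class the same bonds change and the same ones share an atom; the members have at most 10 non-hydrogen atoms.

What are the two molecules? The first is ethenol, the simplest enol: C6 carries the hydroxyl group and the hydrogen H6, and a double bond joins it to a methylene end. The second is an enol ether: C5 carries a methyl group and O4, and it too has a double bond to a methylene end. O4 bears a second methyl group, which makes it the ether oxygen between two carbons.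

Which bonds change, and between which atoms? In the enol, the C6-H6 bond breaks. In the enol ether, the C5-O4 bond breaks. The O4-H6 bond forms between atoms of the two molecules, and the C5-C6 bond forms between their two reacting carbons.

What do the reacting atoms make at the saddle point? They form a ring of four atoms: C5, C6, H6 and O4, in that order around it.

What comes out? The products are methanol, whose O4 now bears the former H6, and a diene, in which C6 bears C5 in place of H6 and C5 bears C6 in place of O4.

Counted from the separated molecules: electronic energies, gas phase, geometries from B3LYP-D3(BJ)/def2-SVP throughout. Between M06-2X/def2-TZVP and ωB97M-V/def2-TZVP this step's barrier moves by -1.3 kcal/mol: from 89.0 kcal/mol to 87.7 kcal/mol. That move has a median of -0.8 kcal/mol in its class (72 steps computed alike) and runs from -1.4 kcal/mol to -0.3 kcal/mol in eight of ten: this step lies inside that span. The barrier at ωB97M-V/def2-TZVP of a next step computed alike is estimated by its barrier at M06-2X/def2-TZVP with the class's median added, give or take 0.6 kcal/mol: of the steps counted, eight of ten or more bear that out. This step's own barriers, 89.0 kcal/mol at M06-2X/def2-TZVP and 87.7 kcal/mol at ωB97M-V/def2-TZVP, differ by 1.3 kcal/mol; with the median added the sum reads 88.2 kcal/mol and misses by 0.5 kcal/mol: within the allowance. This step is one of the 72 steps counted.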